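`C[C@H:7](/[C:2](N)=[NH+:9]\[CH2-:8])[CH2:1]O`

Look at the bonds that have to be made and broken. C1-C8 forms and C1-C7 breaks. That is the whole of the drawn bookkeeping for single bonds, and you can read it off the labelled equation: `C[C@H:7](/[C:2](N)=[NH+:9]\[CH2-:8])[CH2:1]O>>C/[CH:7]=[C:2](\N)[NH:9][CH2:8][CH2:1]O`.

Where do these atoms sit in the reactant `C[C@H:7](/[C:2](N)=[NH+:9]\[CH2-:8])[CH2:1]O`? C1 is the methylene carbon that carries the hydroxyl group, and it hangs on C7, the carbon with the methyl group. C7 is joined to C2, C2 bears the amino group and is doubly bonded to N9, and N9 carries the formal positive charge. C8 is the methylene end on N9, and it carries the formal negative charge. What happens to the hydroxymethyl group, then? It leaves C7 and arrives at C8, so it moves along the chain C7, C2, N9, C8 from one end to the other.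

Now read the product `C/[CH:7]=[C:2](\N)[NH:9][CH2:8][CH2:1]O`. The formal charges are gone. C2-C7 rises to a double bond, and C2-N9 drops to a single bond. C1 stands between C8 and the oxygen, and N9 keeps its hydrogen.

The saddle point and the minima on both sides of it were optimised at B3LYP-D3(BJ)/def2-SVP; every other level you will meet here is a single point on those structures. Two questions are open. How high is the climb to the saddle point at each level? And by how much does each of the other levels differ from the geometry's own?

You need a convention in hand, and here it is: energies are given in electronic energy at B3LYP-D3(BJ)/def2-SVP in the gas phase, unless something else is named, and a barrier is counted from the minimum at the reactant end of the path.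

Take the barriers, with the geometry's own level at the head of the line: keeping the structures of the saddle point and of the minima on both sides as B3LYP-D3(BJ)/def2-SVP gave them, the barrier in electronic energy above the minimum at the reactant end of the path in the gas phase is 44.8 kcal/mol at B3LYP-D3(BJ)/def2-SVP, 46.3 kcal/mol at B3LYP/def2-SVP, 46.4 kcal/mol at M06-2X/def2-TZVP and 46.5 kcal/mol at ωB97M-V/def2-TZVP.

What about the energy of the step from end to end? At the geometry's own level you find a -32.1 kcal/mol reaction energy in electronic energy between the minima at the two ends of the path at B3LYP-D3(BJ)/def2-SVP in the gas phase. Next in the same order of levels comes a -33.3 kcal/mol reaction energy in electronic energy between the minima at the two ends of the path at B3LYP/def2-SVP//B3LYP-D3(BJ)/def2-SVP in the gas phase. The third level yields a -36.7 kcal/mol reaction energy in electronic energy between the minima at the two ends of the path at M06-2X/def2-TZVP//B3LYP-D3(BJ)/def2-SVP in the gas phase. For the fourth level the calculation has a -37.7 kcal/mol reaction energy in electronic energy between the minima at the two ends of the path at ωB97M-V/def2-TZVP//B3LYP-D3(BJ)/def2-SVP in the gas phase.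

Now turn to the shifts in the barrier, in the same order of levels. Set against B3LYP-D3(BJ)/def2-SVP, B3LYP/def2-SVP//B3LYP-D3(BJ)/def2-SVP raises the barrier, counted from the minimum at the reactant end of the path, by 1.5 kcal/mol, both in electronic energy in the gas phase. Set against B3LYP-D3(BJ)/def2-SVP, M06-2X/def2-TZVP//B3LYP-D3(BJ)/def2-SVP raises the barrier, counted from the minimum at the reactant end of the path, by 1.5 kcal/mol, both in electronic energy in the gas phase. Set against B3LYP-D3(BJ)/def2-SVP, ωB97M-V/def2-TZVP//B3LYP-D3(BJ)/def2-SVP raises the barrier, counted from the minimum at the reactant end of the path, by 1.7 kcal/mol, both in electronic energy in the gas phase.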